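On the chain of three nitrogens in `C/[N:7]=[N+:1](\C)[N-:9]C(=O)C(F)(F)F`, each atom carries one group as drawn. N7, at one end of the chain, bears a methyl group and is joined by a double bond to the central N1. N1 bears the second methyl group and the formal positive charge. N9, at the other end, bears the formal negative charge and a trifluoroacetyl group, attached through its carbonyl carbon; that carbon also holds the carbonyl oxygen and a trifluoromethyl group. The partner is ethyne, `[CH:4]#[CH:6]`, in which C4 and C6 are joined by a triple bond and each carries one hydrogen and no other substituent.

The labelled reaction is `C/[N:7]=[N+:1](\C)[N-:9]C(=O)C(F)(F)F.[CH:4]#[CH:6]>>C[N:7]1[N:1](C)[N:9](C(=O)C(F)(F)F)[CH:6]=[CH:4]1`. The two ends of the nitrogen chain take up the two carbons of ethyne: N7-C4 forms at one end, and N9-C6 forms at the other. As drawn, two bonds form and none breaks. In the same step, N7-N1 drops to a single bond and C4-C6 drops to a double bond, while N1-N9 is drawn as a single bond on both sides of the arrow.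

The product, `C[N:7]1[CH:4]=[CH:6][N:9](C(=O)C(F)(F)F)[N:1]1C`, is a ring of five atoms: three nitrogens in a row and two carbons. Going round it, the sequence is N7, N1, N9, C6, C4 and back to N7. The two methyl groups remain on N7 and N1, and the trifluoroacetyl group remains on N9. C4 and C6 each keep their hydrogen, with C4 now bonded to the methyl-bearing N7 and C6 to the acylated N9. The formal charges of the open chain are gone, and every ring atom is drawn neutral.

This reaction's class has a card, which rests on 36 reactions of our own computing; each is, as drawn, a 1,3-dipolar cycloaddition of an azimine to an alkyne, and has a path that joins its two ends; all of them pair an azimine with an internal alkyne or ethyne. At ωB97M-V/def2-TZVP//B3LYP-D3(BJ)/def2-SVP in the gas phase, all energies are electronic; a barrier counts from the separated molecules. From 8.0 kcal/mol to 21.5 kcal/mol run the middle eight tenths of the card's barriers; the median of all is 13.7 kcal/mol. Tried on its own members, each left out in turn, the median of the others misses the calculated barrier by 3.5 kcal/mol on the mean; 53% of these estimates lie within two kcal/mol. Made without this reaction, the estimate is 13.8 kcal/mol. Computed for this reaction itself, the barrier is 12.3 kcal/mol. Against the card's middle eight tenths this barrier lies inside the span. At 1.5 kcal/mol too high, the estimate's miss is smaller than the card's mean error of 3.5 kcal/mol. At the saddle point, N7-C4: between 2.08 Å and 2.20 Å in eight of ten of the card's reactions, 2.16 Å by the card's estimate, 2.09 Å in the calculation; N9-C6: between 2.12 Å and 2.22 Å in eight of ten of the card's reactions, 2.19 Å by the card's estimate, 2.19 Å in the calculation. Judged by how far the bond changes have come, the transition state is early.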